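`C[N@+:6](c1ccco1)([CH2:4][C:1]#[CH:7])[O-:2]>>C[N:6](c1ccco1)[O:2][CH:7]=[C:1]=[CH2:4]`

`C[N@+:6](c1ccc([N+](=O)[O-])cc1)([CH2:4][C:1]#[CH:7])[O-:2]>>C[N:6](c1ccc([N+](=O)[O-])cc1)[O:2][CH:7]=[C:1]=[CH2:4]`

The two reactions shown share their class: either one, taken from left to right as drawn, is a [2,3] shift of propargylamine N-oxides to O-allenyl hydroxylamines.

One group separates the two reactions: the substituent on N6 is a 2-furyl ring in the 2-furyl member and a 4-nitrophenyl ring in the 4-nitrophenyl member. The left-hand side of each member is one neutral molecule with two formal charges in its N-oxide group, positive on N6 and negative on O2. N6 there carries O2, a methyl group, the varied ring and the C4 methylene of a propargyl chain, which ends in the triple bond between C1 and C7. The right-hand side of each member is again one molecule, with N6 and O2 formally uncharged. O2 links N6 to C7, and C7, C1 and C4 make up an allene with C4 as its methylene end.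

In both members, the C7-O2 bond forms and the C4-N6 bond breaks. C1-C4 rises to a double bond, and C7-C1 drops from a triple to a double bond. The varied ring stands directly on N6 on both sides, and N6 is an atom whose bonds change. On the right-hand side, the ring is thus one atom away from O2, the oxygen end of the new bond. In the 2-furyl member, the ring is five-membered, and the carbon bonded to N6 is next to the ring oxygen. In the 4-nitrophenyl member, the ring is six-membered, and its nitro group stands para to N6, three ring bonds from the carbon bonded to N6.

Right-hand side less left-hand side, taken between the reactant and the product, each at its lowest located minimum: that is either member's reaction energy; reactants and products keep their gas-phase structures, and the solvent model is applied to these in a single-point calculation; the four reaction energies are electronic energies, computed at B3LYP-D3(BJ)/def2-SVP; a difference of 1.0 kcal/mol or less is too close to call; above that, the lower reaction energy is the more negative or less positive one.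

The 2-furyl member has a reaction energy of -27.4 kcal/mol in the gas phase, the 4-nitrophenyl member one of -28.3 kcal/mol, 0.9 kcal/mol from each other: no lower member is named.

In a conductor-like polarizable continuum model of acetonitrile, -20.9 kcal/mol is computed as the reaction energy of the 2-furyl member, -23.5 kcal/mol as that of the 4-nitrophenyl member, so that the 4-nitrophenyl member lies 2.6 kcal/mol lower.

The difference, the 4-nitrophenyl member's reaction energy less the 2-furyl member's, is what a formal exchange would cost or give: the 4-nitrophenyl member's reaction forwards together with the 2-furyl member's backwards.

As the medium changes, the 2-furyl member's reaction energy shifts by +6.5 kcal/mol, the 4-nitrophenyl member's by +4.8 kcal/mol; the difference was -0.9 kcal/mol and becomes -2.6 kcal/mol: a change of 1.7 kcal/mol.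

For 46 counted pairs from 36 reactions of the class, by size, reaction energies shift by 6.5 kcal/mol in the median and differences change by 0.4 kcal/mol; eight in ten differences change by no more than 0.9 kcal/mol; for the 25 pairs that can be ranked in the gas phase, the ranking in the conductor-like model of acetonitrile is the same in 22, reversed in none and too close to call in 3; this pair is one of the pairs counted for the class.

Looking ahead to the next pair of this class, the difference in the gas phase is kept as the estimate in the conductor-like model of acetonitrile, with 0.9 kcal/mol either way covering eight cases out of ten; of the 25 ranked pairs the ranking survives in 22; for a single reaction energy the median shift is 6.5 kcal/mol: at least twice a difference's 0.4 kcal/mol; what is measured is the change of medium, not the error of the continuum model.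

For this pair the rule is off by 1.7 kcal/mol, a miss outside the 0.9 kcal/mol that covers eight pairs in ten; no ranking can be given in the gas phase; in the conductor-like model of acetonitrile the 4-nitrophenyl member is the lower.

How often such an estimate holds was counted on some computed cases of the class; for further cases it may hold less often.

The gas-phase reaction energies are better taken from ωB97M-V/def2-TZVP, which on the same geometries gives -20.2 kcal/mol for the 2-furyl member and -20.1 kcal/mol for the 4-nitrophenyl member.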